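`c1ccc(CC[C:7]#[CH:1])cc1.C1CO[BH:5]O1`

Trust the drawing first, and nothing beyond it. C1 is the terminal carbon of the triple bond and carries one hydrogen atom. C7, the other carbon of that triple bond, carries a chain of two methylene groups, and the chain ends on a phenyl ring. B5 stands in a five-membered ring, bonded to two oxygen atoms of the ring, and those two oxygen atoms are linked through two further methylene groups. The third atom on B5 is H5. The step as drawn is `c1ccc(CC[C:7]#[CH:1])cc1.C1CO[BH:5]O1>>c1ccc(CC/[CH:7]=[CH:1]/[B:5]2OCCO2)cc1`.

As drawn, from left to right, this step is a hydroboration of an alkyne by a free monomeric borane, boron and hydrogen adding to one side over four centres.

Compare the two sides atom by atom. On the right, B5 is bonded to C1, the former H5 is bonded to C7, and B5 no longer holds H5. So two bonds form, C1-B5 and C7-H5, and one breaks, B5-H5. C1-C7 is drawn triple on the left and double on the right. The ring at boron and the phenyl ring are drawn alike on both sides. What the drawing leaves open is how these bonds stand along the path and what energy that takes. A drawing has no energies and no distances in it, and a sceptic asks for both.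

What follows is electronic energy at B3LYP-D3(BJ)/def2-SVP in the gas phase, with each barrier counted from the complex of the two partners, wherever nothing else is named. Further, by bond order is meant the Wiberg bond order in the IAO basis.

What do C1-B5, C7-H5 and B5-H5 measure on the climb? Once 26% of the stretch of the path in which the bonds change lies behind, the electronic energy at B3LYP-D3(BJ)/def2-SVP in the gas phase has come to 28.1 kcal/mol above the complex of the two partners; C1-B5 measures 1.96 Å (bond order 0.33), C7-H5 measures 2.10 Å (0.01), B5-H5 measures 1.22 Å (0.87).

Where, along that stretch, does the transition state lie? 44% of the stretch of the path in which the bonds change lies before the transition state.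

A second measure deserves asking for: how much of their change in bond order have the three bonds made at that saddle point? The three forming and breaking bonds have made 34% of their change in bond order at the transition state, on average: by that measure (under 40% early, over 60% late) it is early; where it lies on the way, in per cent of the stretch, is another measure.

How high does that saddle point stand? The calculation gives a barrier of 36.0 kcal/mol in electronic energy above the complex of the two partners at B3LYP-D3(BJ)/def2-SVP in the gas phase. Beside it stands a barrier of 36.7 kcal/mol in electronic energy above the complex of the two partners at ωB97M-V/def2-TZVP//B3LYP-D3(BJ)/def2-SVP in the gas phase.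

The path has a single stage.

Which atom holds H5 past the transition state, B5 or C7? Once 74% of the stretch of the path in which the bonds change lies behind, the electronic energy at B3LYP-D3(BJ)/def2-SVP in the gas phase has come to 7.7 kcal/mol above the complex of the two partners; C1-B5 measures 1.54 Å (bond order 0.91), C7-H5 measures 1.14 Å (0.77), B5-H5 measures 1.65 Å (0.14).

The path goes on beyond the point at 74% of that stretch: the energy there is still 52.3 kcal/mol above the minimum at the product end of the path. The calculation arrives at a -44.6 kcal/mol reaction energy in electronic energy between the minima at the two ends of the path at B3LYP-D3(BJ)/def2-SVP in the gas phase.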